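Notes on one dipole, one alkene, four paths. All four start from the same two molecules: the dipole `CC/[CH:4]=[N+:7](/C)[O-:1]`, with C4 double-bonded to N7, O1 bonded to N7, an ethyl group on C4 and a methyl group on N7, and the alkene `C/[CH:9]=[CH:6]/OC(F)(F)F`, with a methyl group on C9 and the trifluoromethoxy group on C6. All four end in a five-membered ring that holds C4, N7, O1, C6 and C9. On every path C4-N7 drops to a single bond, and so does the double bond between C6 and C9.

The fork is which alkene carbon goes to which end of the dipole. One way, here in its exo form, runs `CC/[CH:4]=[N+:7](/C)[O-:1].C/[CH:9]=[CH:6]/OC(F)(F)F>>CC[C@H:4]1[N:7](C)[O:1][C@H:6](OC(F)(F)F)[C@H:9]1C`: C4-C9 forms and O1-C6 forms. Those are the two paths named methyl-bearing carbon at carbon, and in their products the carbon with the trifluoromethoxy group is bonded to O1. The other way, again in its exo form, runs `CC/[CH:4]=[N+:7](/C)[O-:1].C/[CH:9]=[CH:6]/OC(F)(F)F>>CC[C@@H:4]1[N:7](C)[O:1][C@H:9](C)[C@H:6]1OC(F)(F)F`: C4-C6 forms and O1-C9 forms. Those are the two paths named methyl-bearing carbon at oxygen, and in their products the methyl-bearing carbon is bonded to O1. Inside a pair the same bonds form, and only the name exo or endo tells the members apart; their products differ as drawn, `CC[C@@H]1[C@H](C)[C@@H](OC(F)(F)F)ON1C` against `CC[C@@H]1[C@@H](C)[C@H](OC(F)(F)F)ON1C`. Endo and exo go by the alkene's methyl group here, and not by its ether group.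

Open questions: how long are the new bonds at each saddle point, which of the four comes to the lowest barrier, and how do the charges on the alkene carbons compare?

For reading what comes, bond orders are Wiberg bond orders in the IAO basis and charges are IAO charges, at B3LYP-D3(BJ)/def2-SVP.

Lengths to begin with. The calculation has 2.23 Å for C4-C9 and 2.09 Å for O1-C6 at the transition state of the exo methyl-bearing carbon at carbon path. Next to that stands 2.15 Å for C4-C9 and 2.12 Å for O1-C6 at the transition state of the endo methyl-bearing carbon at carbon path. The other pair of bonds comes with 2.14 Å for C4-C6 and 2.13 Å for O1-C9 at the transition state of the exo methyl-bearing carbon at oxygen path, and then 2.23 Å for C4-C6 and 2.08 Å for O1-C9 at the transition state of the endo methyl-bearing carbon at oxygen path.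

Now the heights. For these, the level is ωB97M-V/def2-TZVP//B3LYP-D3(BJ)/def2-SVP in the gas phase, the energies are given in electronic energy and a barrier is counted from the separated molecules, unless something else is named. In rising order of the barrier in electronic energy above the separated molecules at ωB97M-V/def2-TZVP//B3LYP-D3(BJ)/def2-SVP in the gas phase: the exo methyl-bearing carbon at oxygen path, 13.2 kcal/mol; the endo methyl-bearing carbon at carbon path, 15.3 kcal/mol; the exo methyl-bearing carbon at carbon path, 17.4 kcal/mol, and the endo methyl-bearing carbon at oxygen path, 17.8 kcal/mol, about the same. The exo methyl-bearing carbon at oxygen path is favoured over the endo methyl-bearing carbon at carbon path, of the paths computed. In numbers, the barrier in electronic energy above the separated molecules at ωB97M-V/def2-TZVP//B3LYP-D3(BJ)/def2-SVP in the gas phase of the endo methyl-bearing carbon at carbon path lies 2.1 kcal/mol above that of the exo methyl-bearing carbon at oxygen path. The spread comes to a range of 4.6 kcal/mol between the lowest and the highest value of the barrier in electronic energy above the separated molecules at ωB97M-V/def2-TZVP//B3LYP-D3(BJ)/def2-SVP in the gas phase in the series.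

How do the four transition states compare? On position along the path, the transition state is early in all four paths. On the progress of the two new bonds, C4-C6 and O1-C9 are about equally far along at the transition state of the endo methyl-bearing carbon at oxygen path.

Next, the two alkene carbons, path by path. The optimised saddle points have C9 with a charge of -0.20 e at the transition state of the exo methyl-bearing carbon at carbon path, next to C6 with a charge of 0.09 e. The endo member of that pair shows C9 with a charge of -0.19 e at the transition state of the endo methyl-bearing carbon at carbon path and C6 with a charge of 0.09 e. In the oxygen pair, the exo member shows C9 with a charge of -0.08 e at the transition state of the exo methyl-bearing carbon at oxygen path and C6 with a charge of -0.02 e. Its endo member shows C9 with a charge of -0.07 e at the transition state of the endo methyl-bearing carbon at oxygen path and C6 with a charge of -0.04 e.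

Now the reaction energies. In rising order of the reaction energy in electronic energy between the separate, relaxed molecules of the two sides at ωB97M-V/def2-TZVP//B3LYP-D3(BJ)/def2-SVP in the gas phase: the exo methyl-bearing carbon at carbon path, -39.2 kcal/mol; the endo methyl-bearing carbon at carbon path, -38.0 kcal/mol; the exo methyl-bearing carbon at oxygen path, -35.5 kcal/mol, and the endo methyl-bearing carbon at oxygen path, -34.8 kcal/mol, about the same.

Does the reaction energy go along with the barrier here?

Among the four paths, in three of the four pairs that differ in both, the lower barrier in electronic energy above the separated molecules at ωB97M-V/def2-TZVP//B3LYP-D3(BJ)/def2-SVP in the gas phase goes with the higher reaction energy between the separate, relaxed molecules of the two sides, in the other one with the lower; in one further pair the barrier differs though the reaction energy does not.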